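In `C=C/[CH:2]=[N+:3](/C)[O-:1].CCCC[C:7]#[CH:5]>>C=C[C@@H:2]1[N:3](C)[O:1][C:7](CCCC)=[CH:5]1` two new bonds have to be made, C2-C5 and O1-C7. C2-N3 drops to a single bond, and C5-C7 goes from a triple to a double bond. The ring closed by the new bonds holds O1, N3, C2, C5 and C7, with the butyl chain on C7 and the vinyl group on C2.

As drawn, from left to right, this step is a 1,3-dipolar cycloaddition of a nitrone to an alkyne.

How high is the barrier of this step, and what happens to that height when the kind of energy or the level of theory changes? Throughout, energies are given in electronic energy at ωB97M-V/def2-TZVP//B3LYP-D3(BJ)/def2-SVP in the gas phase and a barrier is counted from the separated molecules, unless something else is named. The calculation assigns the step a 14.5 kcal/mol barrier in electronic energy above the separated molecules at ωB97M-V/def2-TZVP//B3LYP-D3(BJ)/def2-SVP in the gas phase.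

What does zero-point energy do to this value? With that term included, the saddle point stands at a 15.3 kcal/mol barrier in electronic energy with zero-point energy above the separated molecules at ωB97M-V/def2-TZVP//B3LYP-D3(BJ)/def2-SVP in the gas phase. At the geometry's own level, the barrier, counted from the separated molecules, moves by 0.8 kcal/mol when electronic energy with zero-point energy takes the place of electronic energy at B3LYP-D3(BJ)/def2-SVP in the gas phase: the two values count as about the same.

Where does enthalpy place the same saddle point? The step has a 14.9 kcal/mol barrier in enthalpy above the separated molecules at ωB97M-V/def2-TZVP//B3LYP-D3(BJ)/def2-SVP in the gas phase. The comparison at the geometry's own level runs alike: the barrier, counted from the separated molecules, moves by 0.4 kcal/mol when enthalpy takes the place of electronic energy at B3LYP-D3(BJ)/def2-SVP in the gas phase: the two values count as about the same.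

And free energy? The free energy of activation is the difference in Gibbs energy between the saddle point and the separated reactants at a chosen temperature and standard state. The step comes out with a 27.8 kcal/mol barrier in free energy (harmonic, 1 atm) above the separated molecules at ωB97M-V/def2-TZVP//B3LYP-D3(BJ)/def2-SVP in the gas phase. On the geometry's own level, the barrier, counted from the separated molecules, rises by 13.3 kcal/mol when free energy (harmonic, 1 atm) takes the place of electronic energy at B3LYP-D3(BJ)/def2-SVP in the gas phase.

What does the treatment of the low modes change? The corrected treatment gives a 28.7 kcal/mol barrier in free energy (low modes after Grimme, 1 atm) above the separated molecules at ωB97M-V/def2-TZVP//B3LYP-D3(BJ)/def2-SVP in the gas phase. Its shift has the same form: the barrier, counted from the separated molecules, rises by 14.2 kcal/mol when free energy (low modes after Grimme, 1 atm) takes the place of electronic energy at B3LYP-D3(BJ)/def2-SVP in the gas phase.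

What remains is the standard state. The harmonic treatment now gives a 25.9 kcal/mol barrier in free energy (harmonic, 1 M) above the separated molecules at ωB97M-V/def2-TZVP//B3LYP-D3(BJ)/def2-SVP in the gas phase, and here the barrier, counted from the separated molecules, rises by 11.4 kcal/mol when free energy (harmonic, 1 M) takes the place of electronic energy at B3LYP-D3(BJ)/def2-SVP in the gas phase. With the low modes treated after Grimme, the step has a 26.9 kcal/mol barrier in free energy (low modes after Grimme, 1 M) above the separated molecules at ωB97M-V/def2-TZVP//B3LYP-D3(BJ)/def2-SVP in the gas phase. The matching shift is plain as well: the barrier, counted from the separated molecules, rises by 12.4 kcal/mol when free energy (low modes after Grimme, 1 M) takes the place of electronic energy at B3LYP-D3(BJ)/def2-SVP in the gas phase.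

How far does the barrier move with the method, the geometries staying fixed? Taken through the calculation, level after level on the same structures (the saddle point and the minima on both sides, from B3LYP-D3(BJ)/def2-SVP), the barrier in electronic energy above the separated molecules in the gas phase reads 11.0 kcal/mol at B3LYP-D3(BJ)/def2-SVP, 17.4 kcal/mol at B3LYP/6-31G(d), 10.2 kcal/mol at B3LYP-D3(BJ)/6-31G(d), 11.8 kcal/mol at M06-2X/6-31G(d) and 14.5 kcal/mol at ωB97M-V/def2-TZVP.

Each of these levels can then be placed beside the one that produced the geometries. The comparison opens with this: set against B3LYP-D3(BJ)/def2-SVP, B3LYP/6-31G(d)//B3LYP-D3(BJ)/def2-SVP raises the barrier, counted from the separated molecules, by 6.4 kcal/mol; both barriers are in electronic energy in the gas phase. The next pairing runs this way: set against B3LYP-D3(BJ)/def2-SVP, B3LYP-D3(BJ)/6-31G(d)//B3LYP-D3(BJ)/def2-SVP moves the barrier, counted from the separated molecules, by 0.8 kcal/mol: the two values count as about the same; both barriers are in electronic energy in the gas phase. The remaining pairing reads alike in form: set against B3LYP-D3(BJ)/def2-SVP, M06-2X/6-31G(d)//B3LYP-D3(BJ)/def2-SVP moves the barrier, counted from the separated molecules, by 0.8 kcal/mol: the two values count as about the same; both barriers are in electronic energy in the gas phase.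

Where does the step lead?

The step has a reaction energy of -33.6 kcal/mol in electronic energy between the minima at the two ends of the path at B3LYP-D3(BJ)/def2-SVP in the gas phase.

It also has a reaction energy of -39.8 kcal/mol in electronic energy between the minima at the two ends of the path at ωB97M-V/def2-TZVP//B3LYP-D3(BJ)/def2-SVP in the gas phase.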